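`CC[N-:3]/[N+:1](C)=[N:5]/C.C[C:7]#[C:2]Br`

Two bonds have to be made in this step, N5-C2 and N3-C7, and you can read both off the reaction as drawn: `CC[N-:3]/[N+:1](C)=[N:5]/C.C[C:7]#[C:2]Br>>CC[N:3]1[N:1](C)[N:5](C)[C:2](Br)=[C:7]1C`. Nothing has to be broken outright. N5-N1 drops to a single bond, and C2-C7 goes from a triple bond to a double bond. As drawn, from left to right, this step is a 1,3-dipolar cycloaddition of an azimine to an alkyne.

Let us go through the partners atom by atom. In `CC[N-:3]/[N+:1](C)=[N:5]/C` you have a chain of three nitrogens: N3 carries the ethyl group and the formal negative charge, N1 in the middle carries a methyl group and the formal positive charge, and N5 at the other end carries a methyl group and is joined to N1 by the double bond. In `C[C:7]#[C:2]Br` the triple bond runs between C7, which carries a methyl group, and C2, which carries the bromine. Now match the ends. N5 has to reach C2 and N3 has to reach C7, so the three nitrogens and the two alkyne carbons make up a ring of five atoms, `CC[N:3]1[N:1](C)[N:5](C)[C:2](Br)=[C:7]1C`. In that ring the bromine stands on C2, next to N5, and the methyl group of C7 stands next to the ethyl-bearing N3.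

Before we walk along the path, you need two conventions. By bond order is meant the Wiberg bond order in the IAO basis. What follows is electronic energy at B3LYP-D3(BJ)/def2-SVP in the gas phase wherever nothing else is named, with each barrier counted from the complex of the two partners.

Now put your eye on the gap between N5 and C2 and the gap between N3 and C7. 4% into the stretch of the path in which the bonds change, the electronic energy at B3LYP-D3(BJ)/def2-SVP in the gas phase stands at 10.8 kcal/mol above the complex of the two partners; N5-C2 is 2.62 Å long (bond order 0.07), N3-C7 is 2.61 Å long (0.06).

Where does the transition state lie? The transition state comes at 41% of the stretch of the path in which the bonds change. Go back to the same four atoms, N5, C2, N3 and C7. 41% into the stretch of the path in which the bonds change, the electronic energy at B3LYP-D3(BJ)/def2-SVP in the gas phase stands at 19.0 kcal/mol above the complex of the two partners; N5-C2 is 2.18 Å long (bond order 0.32), N3-C7 is 2.22 Å long (0.30).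

What does the climb to this point cost you? The calculation gives a barrier in electronic energy above the complex of the two partners at B3LYP-D3(BJ)/def2-SVP in the gas phase that comes to 19.0 kcal/mol. Beside it stands a barrier in electronic energy above the complex of the two partners at ωB97M-V/def2-TZVP//B3LYP-D3(BJ)/def2-SVP in the gas phase that comes to 21.2 kcal/mol.

How far have the bond changes come by this point? Judged by how far the bond changes have come at the transition state, 30% on average (under 40% early, over 60% late), the transition state is early; the per cent of the stretch says where it lies on the way, which is another measure.

Now compare the two new bonds. Which of N5-C2 and N3-C7 has come further at the transition state? At the transition state, N5-C2 and N3-C7 are about equally far along.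

And along the path, do these two bonds change one after the other, or together? Along the path N3-C7 and N5-C2 change together. The path runs in one stage.

Where does each of them reach the middle of its change? N5-C2 reaches half of its change at 57% of the stretch of the path in which the bonds change. N3-C7 reaches half of its change at 56% of that stretch.

The point at 41% of the stretch of the path in which the bonds change is not the path's end: its energy stands 64.7 kcal/mol above the minimum at the product end of the path. Next comes a reaction energy in electronic energy between the minima at the two ends of the path at B3LYP-D3(BJ)/def2-SVP in the gas phase that comes to -45.7 kcal/mol.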